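The question is how high the barrier of the step `O=C1Nc2c(/C1=C/c1[nH]ccc1OC)c(c(F)cc2)C#CC[N:9](C)CCC[CH2:3][Br:5]>>c12NC(=O)/C(=C\c3[nH]ccc3OC)c2c(C#CC[N+:9]2(C)CCC[CH2:3]2)c(F)cc1.[Br-:5]` stands and how long N9-C3 and C3-Br5 are at its transition state. The forecaster could see the structures, the two bonds that change, the level and the medium; it could see no number of the calculation. The drawing shows a ring closure in which an amine expels bromide from its own chain. In the reactant N9 is a tertiary amine nitrogen bearing a methyl group, a methylene attached to the alkyne and a four-carbon chain that ends at C3, which carries Br5. The product holds a five-membered ring around a positively charged nitrogen, beside a bromide anion. N9-C3 forms and C3-Br5 breaks.

The forecaster pictured N9 attacking C3 from the back. It judged the oxindole and the methoxypyrrole to be distant spectators. The forecaster reasoned that a neutral molecule would become a cation and an anion in the gas phase, with the charge separation built unaided at the transition state. It expected this to raise the barrier and to make the transition state late. The forecaster judged that bromide as a good leaving group and the methylene at C3 would both favour reaction. It thought the propargylic substituent would slightly reduce the nucleophilicity of the nitrogen. The forecaster expected the tether to bend the attack away from linear at a cost that the ring closure should tolerate. It expected the barrier to be somewhat lower than for comparable intermolecular cases, since it thought the alkyl-rich amine polarizable and the ring closure favorable. The forecaster expected the carbon-bromine bond at the transition state to be considerably stretched beyond its normal length. It expected the new nitrogen-carbon bond to be fairly short there, though longer than in the product.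

The source of energies and structures is a neural network potential, OrbMol v2. The scale is gas-phase electronic energy, from the minimum on the reactant side. The height of the step comes out as a barrier of 24.1 kcal/mol. The blind guess of 23.0 kcal/mol for the barrier lies 1.1 kcal/mol under the calculated value. The step as drawn carries a reaction energy of 11.5 kcal/mol, from start to end of the path, where the products stay together as an ion pair. The path was followed from one starting conformer.

Now the two bonds. The Wiberg bond orders come from GFN2-xTB. The saddle point carries a bond order of 0.51 for C3-Br5 at the transition state and a bond order of 0.37 for N9-C3. The bond to bromine shows C3-Br5 at 1.96 Å at the reactant end and a C3-Br5 distance of 2.55 Å in the transition structure. The forecast of 2.55 Å for C3-Br5 is exactly the calculated value. For the new bond the optimised structures give N9-C3 at 1.55 Å at the product end of the path and an N9-C3 distance of 2.00 Å in the transition state. The guess of 2.05 Å for N9-C3 is 0.05 Å longer than the calculated value. The potential approximates ωB97M-V in def2-TZVPD. The reaction energy is uphill only because nothing solvates the ions in the gas phase: in a polar solvent such a ring closure runs downhill, to the ammonium salt.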